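`C=C/[CH:9]=[CH:2]\[CH:7]=[C:5](\F)[CH2:6]C(C)(C)C`

The bonds to make and break, H6-C9 and H6-C6, can be read straight off this reaction: `C=C/[CH:9]=[CH:2]\[CH:7]=[C:5](\F)[CH2:6]C(C)(C)C>>C=C[CH2:9]/[CH:2]=[CH:7]\[C:5](F)=[CH:6]\C(C)(C)C`. The step drawn here, read from left to right, is a [1,5]-sigmatropic hydrogen shift.

The reactant is an open chain with no ring in it. Read along the chain from its terminal vinyl group: the vinyl group sits on C9, C9 is double-bonded to C2, C2 is single-bonded to C7, C7 is double-bonded to C5, and C5 is single-bonded to C6. Counting the vinyl group, that gives three carbon-carbon double bonds in a row, each parted from the next by one single bond. C9, C2 and C7 each carry one hydrogen. C5 carries the fluorine atom and no hydrogen. C6 is a saturated carbon with two hydrogens, one of them H6, and it also carries a tert-butyl group.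

H6 starts on C6 and ends on C9, at the other end of the run of five carbons C6, C5, C7, C2 and C9. One bond forms, one breaks, and the other four change between single and double. H6-C6 breaks and H6-C9 forms in the same step. C6-C5 rises to a double bond, and so does C7-C2. C5-C7 drops to a single bond, and so does C2-C9. The bonds to the fluorine atom and to the tert-butyl group stay as drawn, and so does the vinyl group.

Reactant and product are isomers. In the product, C9 is a methylene carbon holding the former H6 and parting the vinyl group from C2. C6 now bears one hydrogen and the tert-butyl group on its new double bond to C5, which keeps the fluorine atom.

In this class one molecule passes through the saddle point; level, geometries and harmonic frequencies: B3LYP-D3(BJ)/def2-SVP, gas phase; both barriers count from the reactant at its lowest located minimum. Vibrations keep half a quantum each even at absolute zero: the zero-point energy; its change on the way to the saddle point goes into the barrier. 42.2 kcal/mol in electronic energy, 38.6 kcal/mol with zero-point energy: a correction of -3.6 kcal/mol. 610 reactions counted for the class: a median correction of -3.0 kcal/mol, four in five between -3.5 kcal/mol and -2.4 kcal/mol. What to try on a further reaction of the class: take off 3.0 kcal/mol, allow a margin of 0.6 kcal/mol; at least four cases in five stayed inside that. 42.2 kcal/mol less 3.0 kcal/mol leaves 39.2 kcal/mol; computed: 38.6 kcal/mol; the gap, 0.6 kcal/mol, lies inside the margin.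

How often such an estimate holds was counted on some computed cases of the class; for further cases it may hold less often.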